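I begin with the groups on the reacting atoms, as drawn. `C1C[N+:4]([O-:8])=[CH:5]C1.N#CC[C:1]#[CH:6]>>N#CC[C:1]1=[CH:6][O:8][N:4]2CCC[C@@H:5]21` is the cyanomethyl member, and the other three differ from it in one place only.

One partner is the same in all four: `[O-:8][N+:4]1=[CH:5]CCC1`. It is a five-membered ring. N4 sits in that ring and bears O8. N4 carries the formal plus charge and O8 the formal minus charge. C5 is the ring carbon double-bonded to N4, and it bears one hydrogen. The reacting end of this partner is the chain O8, N4, C5.

The other partner is a terminal alkyne, `[CH:6]#[C:1]CC#N` in the cyanomethyl member. C6 is the end of the triple bond and bears a hydrogen. C1 is the inner carbon and bears the group that varies.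

Now I commit to what must happen. Two bonds form: C5-C1 and O8-C6. The reacting atoms C5, C1, C6, O8 and N4 form a ring of five atoms at the transition state. C5-N4 drops to a single bond. In each product C1 and C6 are joined by a double bond, and N4 and C5 are shared by two rings.

Next, the four groups, all on C1. The cyanomethyl group is a methylene bearing a cyano group. In `[CH:6]#[C:1]C(F)F` C1 bears the difluoromethyl group: one carbon with two fluorines and a hydrogen. In `[CH:6]#[C:1]c1ncco1` it bears the oxazol-2-yl group: a five-membered ring joined through the carbon between the ring oxygen and the ring nitrogen. That carbon has a double bond to the ring nitrogen, right beside the triple bond. In `[CH:6]#[C:1]C1OCCO1` C1 bears the 1,3-dioxolan-2-yl group: a saturated five-membered ring joined through the carbon between its two oxygens.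

I sort them by the atom bound to C1. Three groups reach C1 through a saturated carbon: cyanomethyl, difluoromethyl and 1,3-dioxolan-2-yl. One reaches it through a double-bonded ring carbon: oxazol-2-yl. I sort once more. In three groups the atom on C1 bears fluorine, oxygen or nitrogen directly. In the cyanomethyl group that atom bears only carbon and hydrogen. Two groups carry a ring of their own.

That is all the drawing gives me. For a ranking I turn to a forecaster who saw only the structures. The forecaster reasoned that a group on C1 should help if it pulled electron density out of the triple bond. The forecaster expected that the oxazol-2-yl member would have the lowest barrier, since that electron-poor ring was thought to be the only group conjugated with the triple bond. The difluoromethyl member should come second, since the two fluorines were thought to pull strongly through the bonds. The cyanomethyl member should come third, since the forecaster thought that the methylene would weaken the pull of the cyano group. The 1,3-dioxolan-2-yl member should have the highest barrier, since the forecaster judged that a ring placed right against C1 would hinder approach and activate the alkyne only weakly.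

I need energies now. The setting, unless another is named: electronic energy, ωB97M-V/def2-TZVP//B3LYP-D3(BJ)/def2-SVP, the gas phase, with a barrier measured from the complex of the two partners.

The blind forecast that the barriers would rise in the order the oxazol-2-yl member, the difluoromethyl member, the cyanomethyl member and the 1,3-dioxolan-2-yl member does not hold: in rising order of the barrier in electronic energy above the complex of the two partners at ωB97M-V/def2-TZVP//B3LYP-D3(BJ)/def2-SVP in the gas phase: the difluoromethyl member, 14.0 kcal/mol; the oxazol-2-yl member, 15.1 kcal/mol; the 1,3-dioxolan-2-yl member, 17.4 kcal/mol; the cyanomethyl member, 19.6 kcal/mol.

The series covers a range of 5.6 kcal/mol between the lowest and the highest value of the barrier in electronic energy above the complex of the two partners at ωB97M-V/def2-TZVP//B3LYP-D3(BJ)/def2-SVP in the gas phase in the series. Beside it stands a range of 5.2 kcal/mol between the lowest and the highest value of the barrier in electronic energy above the complex of the two partners at B3LYP-D3(BJ)/def2-SVP in the gas phase in the series.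

Now the reaction energies. In rising order of the reaction energy in electronic energy between the minima at the two ends of the path at ωB97M-V/def2-TZVP//B3LYP-D3(BJ)/def2-SVP in the gas phase: the difluoromethyl member, -49.2 kcal/mol, and the oxazol-2-yl member, -48.2 kcal/mol, about the same; the 1,3-dioxolan-2-yl member, -45.6 kcal/mol; the cyanomethyl member, -43.9 kcal/mol.

Does the reaction energy go along with the barrier here?

Among the four members, in every pair that differs in both, the lower barrier in electronic energy above the complex of the two partners at ωB97M-V/def2-TZVP//B3LYP-D3(BJ)/def2-SVP in the gas phase goes with the lower reaction energy between the minima at the two ends of the path; in one further pair the barrier differs though the reaction energy does not.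

I turn to the transition state itself. The bond orders are of Wiberg's kind, in the IAO basis and the charges are IAO charges, at B3LYP-D3(BJ)/def2-SVP. The transition state is early in all four members.

How far have the new bonds come in each member? The two forming bonds have made 32% of their change in bond order on average at the transition state of the cyanomethyl member, and the two forming bonds have made 31% of their change in bond order on average at the transition state of the difluoromethyl member. The two forming bonds have made 30% of their change in bond order on average at the transition state of the oxazol-2-yl member, and the two forming bonds have made 31% of their change in bond order on average at the transition state of the 1,3-dioxolan-2-yl member.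

Next I take O8-C6, the bond that reaches the terminal carbon. In rising order of the length of O8-C6 at the transition state: the oxazol-2-yl member, 1.96 Å; the cyanomethyl member, 2.02 Å, and the 1,3-dioxolan-2-yl member, 2.03 Å, and the difluoromethyl member, 2.03 Å, about the same.

How evenly do the two new bonds change? In rising order of the synchronicity at the transition state: the oxazol-2-yl member, 0.89; the 1,3-dioxolan-2-yl member, 0.99, and the cyanomethyl member, 0.99, and the difluoromethyl member, 1.00, about the same.

I check this member by member. C5-C1 and O8-C6 are about equally far along at the transition state of the cyanomethyl member, and at the transition state of the difluoromethyl member, C5-C1 and O8-C6 are about equally far along. At the transition state of the 1,3-dioxolan-2-yl member, O8-C6 and C5-C1 are about equally far along.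

Now the atom that carries the group. In rising order of the charge on C1 at the transition state: the 1,3-dioxolan-2-yl member, -0.17 e, and the oxazol-2-yl member, -0.17 e, and the difluoromethyl member, -0.16 e, about the same; the cyanomethyl member, -0.13 e.

I move to C5, the carbon that meets C1. The saddle points show a charge of -0.04 e on C5 at the transition state of the cyanomethyl member and a charge of -0.03 e on C5 at the transition state of the difluoromethyl member. The other two show a charge of -0.02 e on C5 at the transition state of the oxazol-2-yl member and a charge of -0.04 e on C5 at the transition state of the 1,3-dioxolan-2-yl member.

I finish on C6, the carbon that meets O8. Here I find a charge of -0.13 e on C6 at the transition state of the cyanomethyl member and a charge of -0.11 e on C6 at the transition state of the difluoromethyl member. The remaining two have a charge of -0.10 e on C6 at the transition state of the oxazol-2-yl member and a charge of -0.13 e on C6 at the transition state of the 1,3-dioxolan-2-yl member.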